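Start with what the drawing allows, and nothing beyond it: `C[C:1](/[CH:3]=[CH:7]/c1ccccn1)=[N+:2]=[N-:8]>>C[C:1]1=[CH:3][C@H:7](c2ccccn2)[N:8]=[N:2]1`. C1 carries a methyl group and stands next to the diazo nitrogens, with N8 at the terminal position. C7 carries one hydrogen and a pyridine ring, joined through the ring carbon next to the ring nitrogen. C3, with its one hydrogen, links C1 to C7. The step drawn here, read from left to right, is a 1,5-electrocyclisation of a vinyldiazo compound to a 3H-pyrazole. The product, `C[C:1]1=[CH:3][C@H:7](c2ccccn2)[N:8]=[N:2]1`, holds a five-membered ring. One new bond appears, C7-N8. C7-C3 and C1-N2 drop to single bonds, and C3-C1 rises to a double bond.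

None of that says how the change unfolds, so what has to be known? For the answers, the bond orders are of Wiberg's kind, in the IAO basis and the charges are IAO charges, at B3LYP-D3(BJ)/def2-SVP. How close are C7 and N8 at the saddle point? The calculation has a C7-N8 distance of 2.25 Å at the transition state, set beside a C7-N8 distance of 1.47 Å at the product end of the path. How much of the new bond exists there? The optimised structure has a C7-N8 bond order of 0.39 at the transition state, and C7-N8 stands at 34% of its change in bond order. Where, then, does this point lie on the path? The saddle point is early, and the path has a single stage.

What of the neighbouring bonds, C3-C1, C7-C3 and N2-N8? The same structure has a C3-C1 bond order of 1.50 at the transition state, a C7-C3 bond order of 1.32 and an N2-N8 bond order of 2.14. Does charge shift at the two ends of the forming bond? C7 carries a charge of -0.19 e on C7 at the reactant end of the path and a charge of -0.19 e on C7 at the transition state. N8 carries a charge of -0.12 e on N8 at the reactant end of the path and a charge of -0.09 e on N8 at the transition state.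

Only now does the question of cost make sense. For the energies, unless something else is named, barriers are counted from the minimum at the reactant end of the path and given in electronic energy, in the gas phase, at ωB97M-V/def2-TZVP//B3LYP-D3(BJ)/def2-SVP. How high is the climb? The calculation gives a 23.3 kcal/mol barrier at ωB97M-V/def2-TZVP//B3LYP-D3(BJ)/def2-SVP in the gas phase, in electronic energy, above the minimum at the reactant end of the path. And where does the step end? It ends with a -12.1 kcal/mol reaction energy at ωB97M-V/def2-TZVP//B3LYP-D3(BJ)/def2-SVP in the gas phase, in electronic energy, between the minima at the two ends of the path.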